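`C/[N+:8]([O-:9])=[CH:6]/c1cccc(Cl)c1.C[C:4]#[CH:5]>>C[N:8]1[O:9][C:4](C)=[CH:5][C@H:6]1c1cccc(Cl)c1`

`C/[N+:8]([O-:9])=[CH:6]/C1CC1.C[C:4]#[CH:5]>>C[N:8]1[O:9][C:4](C)=[CH:5][C@H:6]1C1CC1`

The two reactions shown share their class: either one, taken from left to right as drawn, is a 1,3-dipolar cycloaddition of a nitrone to an alkyne.

The two reactions differ in one group: the 3-chlorophenyl member carries a 3-chlorophenyl group on C6, and the cyclopropyl member carries a cyclopropyl group there. On the left-hand side of each stand two molecules. One is the nitrone, a chain of O9, N8 and C6 in which N8 bears a methyl group and a formal positive charge, O9 bears a formal negative charge, and C6 bears a hydrogen and the varied group, with a double bond between C6 and N8. The other is the alkyne, with a triple bond between C4, which bears a methyl group, and the terminal C5. On the right-hand side of each stands one molecule, a five-membered ring of N8, O9, C4, C5 and C6 that has no formal charges. Two bonds are new there: C6-C5 and O9-C4. C6-N8 drops to a single bond, and C5-C4 is a double bond in place of the triple bond. The varied group sits directly on C6 on both sides: on the left on the carbon doubly bonded to N8, on the right on the ring carbon that joins N8 and C5.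

A difference of 1.0 kcal/mol or less is too close to call; above that, the lower reaction energy is the more negative or less positive one; reactants and products keep the structures optimised at B3LYP-D3(BJ)/def2-SVP, where their harmonic frequencies are computed as well; a reaction energy is, for both members, the difference between the separate, relaxed molecules of the two sides, left-hand side subtracted from right-hand side; what is compared throughout is the reaction energy at B3LYP-D3(BJ)/def2-SVP in the gas phase; zero-point correction means adding, for each molecule, the energy that its harmonic vibrations keep at absolute zero. In electronic energy the 3-chlorophenyl member shows a reaction energy of -44.7 kcal/mol, the cyclopropyl member one of -49.8 kcal/mol: a difference of 5.1 kcal/mol, and the cyclopropyl member lies lower. The 3-chlorophenyl member has a reaction energy of -41.0 kcal/mol in the zero-point-corrected energy, the cyclopropyl member one of -45.5 kcal/mol, so that the cyclopropyl member lies 4.5 kcal/mol lower. Subtracting the 3-chlorophenyl member's reaction energy from the cyclopropyl member's gives the energy of a formal exchange: the cyclopropyl member's reaction forwards, the 3-chlorophenyl member's backwards. The 3-chlorophenyl member's reaction energy shifts by +3.7 kcal/mol between electronic energy and the zero-point-corrected energy; the cyclopropyl member's shifts by +4.3 kcal/mol; the difference was -5.1 kcal/mol and becomes -4.5 kcal/mol: a change of 0.6 kcal/mol. For this class the count runs over 301 pairs, which draw on 307 reactions: a reaction energy shifts by 4.0 kcal/mol in the median, a difference by 0.2 kcal/mol (sizes only); eight in ten differences change by 0.4 kcal/mol at most; ranking is possible in electronic energy for 193 pairs: in the zero-point-corrected energy the ranking comes out the same in 187, opposite in none, too close to call in 6; this pair is part of that count. For one more pair from the class, take the difference in the zero-point-corrected energy to be its value in electronic energy: within 0.4 kcal/mol of that value eight times out of ten; the lower member stays the lower in 187 of 193 pairs that can be ranked; for a single reaction energy the median shift is 4.0 kcal/mol, two times the difference's 0.2 kcal/mol or more; agreement between the two settings is counted; the accuracy of the harmonic treatment is a separate matter. Held against that rule, this pair's difference changes by 0.6 kcal/mol, outside the rule's 0.4 kcal/mol; the cyclopropyl member stays the lower member, in electronic energy and in the zero-point-corrected energy.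

How often such an estimate holds was counted on some computed cases of the class; for further cases it may hold less often.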